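`CC/[CH:6]=[C:7](/[CH+][CH:1]=[CH2:3])C(C)(C)C`

Four bonds are at stake, C3-C6, C3-C1, C7-C6 and the bond from C7 to the unlabelled cationic carbon, in `CC/[CH:6]=[C:7](/[CH+][CH:1]=[CH2:3])C(C)(C)C>>CC[C@H:6]1[CH2:3][CH+:1]C=[C:7]1C(C)(C)C`. As drawn, from left to right, this step is a 4 pi electrocyclic ring closure of a pentadienyl cation.

The reactant is an open chain of five carbons, with its formal positive charge drawn on the central one, an unlabelled methine carbon. On one side that carbon is bonded to C1, also a methine carbon, and C1 carries a double bond to C3, a terminal methylene group with no substituent. On the other side the central carbon is bonded to C7, and C7 carries a double bond to C6. The chain therefore reads C3, C1, the cationic carbon, C7, C6, and its two ends are C3 and C6. C7 bears a tert-butyl group and no hydrogen. C6 bears an ethyl group and one hydrogen, and the drawn double-bond geometry places the ethyl group on the same side as the tert-butyl group, across from the cationic carbon.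

C3-C6 forms between the two chain ends. C3-C1 drops to a single bond, and so does C7-C6. No atom leaves, so reactant and product are isomers with one positive charge each.

The product is drawn with a five-membered carbon ring. In that ring C6 is now a stereocentre, drawn with one configuration, C3 is a methylene group, C1 bears the formal positive charge, and a double bond links C7 to the formerly cationic carbon. The ethyl and tert-butyl groups stay outside the ring, on the neighbouring atoms C6 and C7.

The geometries come from B3LYP-D3(BJ)/def2-SVP; the barriers, electronic energies in the gas phase, count from the reactant at its lowest located minimum. The barrier of this step: 5.5 kcal/mol at B3LYP-D3(BJ)/def2-SVP; 3.5 kcal/mol at ωB97M-V/def2-TZVP; the move, -2.0 kcal/mol. That move has a median of -2.1 kcal/mol in its class (188 steps computed alike) and runs from -4.1 kcal/mol to -0.4 kcal/mol in eight of ten: this step lies inside that span. Add the class's median to a barrier at B3LYP-D3(BJ)/def2-SVP: in eight of ten or more of these steps the sum lay within 2.0 kcal/mol of the barrier at ωB97M-V/def2-TZVP; on a next step of the class allow for as much. On this step itself 5.5 kcal/mol with the median added gives 3.4 kcal/mol, 0.1 kcal/mol from the 3.5 kcal/mol at ωB97M-V/def2-TZVP: within that allowance; with nothing added the two barriers lie 2.0 kcal/mol apart; this step is one of the 188 steps counted.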